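Which bonds change in the step `c1(ccccc1)CC[CH:4]CN(CC)C(=O)N1[C@H](C(O)=O)Cc2ccccc2C1.N#C[CH:1]=[CH2:3]>>N#C[CH:1][CH2:3][C@@H:4](CCc1ccccc1)CN(C(N1Cc2c(cccc2)C[C@H]1C(=O)O)=O)CC`, what do they look like at the saddle point, and how high is the barrier?

C4-C3 forms. C3-C1 becomes a single bond, and no bond breaks as drawn. The change drawn is an addition of a carbon radical to an alkene that carries an acceptor group. C4 is the radical carbon of the substrate: it carries one hydrogen, a methylene group leading to the nitrogen of the urea group, and a two-carbon chain ending in a phenyl ring. C3 is the methylene end of the acrylonitrile, and C1 carries the cyano group and one hydrogen. In the product, C4 is a stereocentre and the radical centre sits on C1, next to the cyano group.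

Two questions about geometry are open. How long is the forming bond at the transition state? And how does the alkene bond there compare with the same bond on either side? The optimised transition state has C4-C3 of length 2.31 Å at the saddle point, and beside it stands C4-C3 at 1.54 Å at the path's end. The alkene bond shows C3-C1 of length 1.33 Å at the reactant end of the path, C3-C1 at 1.36 Å in the transition state and C3-C1 at 1.49 Å at the product end of the path.

Now the energies: barriers start from the two partners' complex, in gas-phase free energy (298 K, 1 atm, Grimme's treatment of low modes). Behind the geometries and energies stands a neural network potential, OrbMol v2. How large is the barrier? The computation returns a barrier that comes to 6.6 kcal/mol. And where does the step finish? For the step as a whole there is a reaction energy of -22.6 kcal/mol from start to end of the path. The start is one located arrangement of the partners, in one conformer, which need not be the lowest. The potential mimics ωB97M-V in def2-TZVPD.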